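Put yourself where the forecaster stood. It could see the structures, the bonds that change, the level and the medium; it could see no number of the calculation. Here is the reaction as drawn: `c1(ccccc1)-n1c(=O)c(n[c:8]([Cl:5])c1-c1c(F)cc(cc1F)F)-n1cccn1.C1C[NH:7]CC1>>c1ccnn1-c1c(=O)n(c(-c2c(F)cc(F)cc2F)[c:8]([NH+:7]2CCCC2)n1)-c1ccccc1.[Cl-:5]`

What happens here is an attack by a neutral amine on a heteroaryl carbon that bears chlorine.

In the substrate C8 carries Cl5, and N7 is the ring nitrogen of the pyrrolidine. C8-N7 forms and C8-Cl5 breaks. On the product side you have a positive charge on N7 and a chloride anion.

What would you make of this, with only the drawing to go on? The forecaster reasoned that in the gas phase a separate addition intermediate was unlikely. It expected one transition state with C8-N7 largely made and C8-Cl5 substantially stretched. The forecaster judged the ring electron-poor overall. It thought C8 less than ideal within that ring, since addition would push negative charge onto the neighbouring carbon and not directly onto a ring nitrogen or the carbonyl oxygen. The forecaster argued that this would raise the intrinsic barrier. Against that, the departing chloride should lean towards the hydrogen on N7 and offset much of the cost of separating charge. Pyrrolidine was thought to be a strong nucleophile, and the attraction of the large substrate should reduce the apparent barrier. The forecaster inferred a single figure for the barrier from that balance. The forecaster reasoned that a poorly stabilised addition stage would make the transition state late for the attack of nitrogen. C8-N7 should stay longer than a normal single bond, and C8-Cl5 should be stretched well beyond its usual length.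

Now you can turn to the calculation. Energies and geometries were computed with a neural network potential named OrbMol v2. Values are gas-phase electronic energy, counted from the separated molecules.

How high is the step? The computation finds a 24.8 kcal/mol barrier. The blind forecast of 28.0 kcal/mol for the barrier lies 3.2 kcal/mol over the calculated value. The path started from one initial conformer.

Next, the structure of the saddle point. GFN2-xTB provided charges and Wiberg bond orders. What has happened to charge between the two partners? The substrate has taken up electron density at the saddle point, and the pyrrolidine has given up electron density at the saddle point.

Take the bond that forms, C8-N7. The product side has C8-N7 at 1.45 Å in the path's last minimum. At the saddle point you find a C8-N7 bond order of 0.67 in the transition structure, and beside it C8-N7 at 1.68 Å at the saddle. The guess of 1.70 Å for C8-N7 is 0.02 Å longer than the calculated value.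

And the bond that breaks? The reactant side has C8-Cl5 measuring 1.73 Å at the path's start. The saddle point carries a C8-Cl5 bond order of 0.72 at the transition state and C8-Cl5 at 1.94 Å in the transition structure. For the departing chlorine, the forecast of 2.30 Å for C8-Cl5 is 0.36 Å longer than the calculated value. The potential was trained to match ωB97M-V with def2-TZVPD. A shift fitted to DFT on similar steps lowered the energy of the saddle point by three tenths of a kcal/mol.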